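Look at these two reactions side by side: `C[C:9]#[N+:6][CH2-:3].C1COC([C:2]#[N:8])O1>>C[C:9]1=[N:6][CH2:3][N:8]=[C:2]1C1OCCO1` and `C[C:9]#[N+:6][CH2-:3].CCC[C:2]#[N:8]>>CCC[C:2]1=[N:8][CH2:3][N:6]=[C:9]1C`. You have the 1,3-dioxolan-2-yl member and the propyl member in front of you. Two further members belong with them, the methoxymethyl member, with `COCC#N` as its nitrile, and the 3-chlorophenyl member, with `N#Cc1cccc(Cl)c1`.

What is the same in all four? The partner is the same molecule each time, `C[C:9]#[N+:6][CH2-:3]`. As drawn, C3 carries the formal minus charge, N6 the formal plus charge, and C9 bears a methyl group. Two bonds form, C9-C2 and C3-N8, and none is drawn as breaking. Each product is a five-membered ring holding two nitrogens. In that ring, C2 keeps the group that the nitrile brought along, and C9 keeps its methyl group.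

What differs, then? Only the group on C2, the carbon of the cyano group. Read outward from C2 and you can sort the members in two ways. By the shape of the group, the 1,3-dioxolan-2-yl and 3-chlorophenyl members put a ring on C2, while the methoxymethyl and propyl members put an open chain there, starting with a methylene. By the atoms in the group, the carbon on C2 carries two ring oxygens in the 1,3-dioxolan-2-yl member, and the methylene on C2 carries one oxygen in the methoxymethyl member. The propyl member has carbon and hydrogen alone. In the 3-chlorophenyl member, the chlorine stands meta to the cyano group on a benzene ring.

So you have two questions. How high is each barrier, and what else changes from member to member along with it?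

For all the energies that come, energies are given in electronic energy at ωB97M-V/def2-TZVP//B3LYP-D3(BJ)/def2-SVP in the gas phase, unless something else is named, and a barrier is counted from the separated molecules. Here are the barriers: in rising order of the barrier in electronic energy above the separated molecules at ωB97M-V/def2-TZVP//B3LYP-D3(BJ)/def2-SVP in the gas phase: the 1,3-dioxolan-2-yl member, 3.2 kcal/mol; the methoxymethyl member, 5.1 kcal/mol; the 3-chlorophenyl member, 6.6 kcal/mol; the propyl member, 8.8 kcal/mol. Across the four, the calculation spans a range of 5.6 kcal/mol between the lowest and the highest value of the barrier in electronic energy above the separated molecules at ωB97M-V/def2-TZVP//B3LYP-D3(BJ)/def2-SVP in the gas phase in the series.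

Now the reaction energies. In rising order of the reaction energy in electronic energy between the separate, relaxed molecules of the two sides at ωB97M-V/def2-TZVP//B3LYP-D3(BJ)/def2-SVP in the gas phase: the 1,3-dioxolan-2-yl member, -70.8 kcal/mol; the methoxymethyl member, -67.7 kcal/mol; the 3-chlorophenyl member, -66.3 kcal/mol; the propyl member, -64.4 kcal/mol.

Does the reaction energy go along with the barrier here?

Among the four members, the reaction energy between the separate, relaxed molecules of the two sides rises with the barrier in electronic energy above the separated molecules at ωB97M-V/def2-TZVP//B3LYP-D3(BJ)/def2-SVP in the gas phase.

Turn next to the saddle point itself. As for terms, by bond order is meant the Wiberg bond order in the IAO basis, by charge the IAO charge, at B3LYP-D3(BJ)/def2-SVP. Where on the path does this point sit? The transition state is early in all four members.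

How long are the two new bonds there? Start with the carbon-carbon contact, then go to the carbon-nitrogen one. In rising order of the length of C9-C2 at the transition state: the 1,3-dioxolan-2-yl member, 2.19 Å; the propyl member, 2.23 Å, and the methoxymethyl member, 2.24 Å, and the 3-chlorophenyl member, 2.25 Å, about the same. In rising order of the length of C3-N8 at the transition state: the methoxymethyl member, 2.41 Å, and the propyl member, 2.42 Å, and the 3-chlorophenyl member, 2.43 Å, about the same; the 1,3-dioxolan-2-yl member, 2.56 Å.

One quantity remains, on the atom that carries the varied group. What charge do you find on C2? In rising order of the charge on C2 at the transition state: the 1,3-dioxolan-2-yl member, 0.04 e; the methoxymethyl member, 0.07 e, and the 3-chlorophenyl member, 0.08 e, and the propyl member, 0.09 e, about the same.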